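Question: which bonds change in `C/[N:3]=[CH:6]\C.C[O:9][CH2:1]C>>C[N:3]([C@@H:6](C)[O:9]C)[CH2:1]C`, and how high is the barrier of this step?

The ring of reacting atoms at the saddle point has four members, running C1, N3, C6, O9 and back to C1. The bonds that change in this step: a carbon-nitrogen bond forms, a carbon-oxygen bond forms, a carbon-oxygen bond breaks and a carbon-nitrogen double bond becomes a single bond; the members of its class, steps that start from two molecules, drawn from a public data set and recomputed here, share this pattern. The sorting looks at the changing bonds and at which of them share an atom, at nothing beyond in the molecules; the members hold up to 10 non-hydrogen atoms.

The imine `C/[CH:6]=[N:3]\C` has its double bond between N3 and C6; N3 bears a methyl group, and C6 bears a methyl group and one hydrogen. The ether `C[CH2:1][O:9]C` has O9 between a methyl group and C1, and C1 is the methylene carbon of an ethyl group. Each molecule supplies two reacting atoms: N3 and C6 from the imine, C1 and O9 from the ether. C1-O9 breaks, which separates the ethyl group from the oxygen. C1-N3 forms, a new bond from that methylene carbon to the imine nitrogen. O9-C6 forms, a new bond from the oxygen to the imine carbon, and C6-N3 drops to a single bond. In the product `C[CH2:1][N:3](C)[C@@H:6](C)[O:9]C`, N3 is an amine nitrogen with three carbon neighbours: a methyl group, the ethyl group and C6. C6 now bears nitrogen and the methoxy oxygen on one carbon, next to its methyl group and hydrogen, and is drawn as a stereocentre.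

The two barriers are taken from the separated molecules; one level serves throughout, B3LYP-D3(BJ)/def2-SVP, for geometries and harmonic frequencies too; free energies are for ideal gases at 1 atm each, 298.15 K; in this class two molecules meet at the saddle point. From electronic to Gibbs free energy a barrier adds three changes: zero-point energy, thermal enthalpy, and entropy times minus the temperature. In electronic energy the barrier is 72.3 kcal/mol, in free energy 84.0 kcal/mol: this step's correction comes to +11.7 kcal/mol. Taken alone the entropy term amounts to +12.9 kcal/mol; joining two freely moving molecules into one unit at the saddle point trades translation and rotation for vibration. 65 of this class's steps give a median correction of +12.3 kcal/mol; their middle four fifths span +10.7 kcal/mol to +14.0 kcal/mol; the step told here lies inside that range. On a further step of the class add 12.3 kcal/mol to the electronic barrier and keep a margin of 1.7 kcal/mol: that held in at least four of five counted steps. Here: 84.6 kcal/mol by the sum, 84.0 kcal/mol by the calculation: 0.6 kcal/mol apart, inside the margin.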